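`[N-:3]=[N+:8]=[O:1].O=C(Oc1ccccc1)[CH:6]=[CH2:4]`

Bonds to keep straight: O1-C4 forms and N3-C6 forms. That is the bond-making of the step. As drawn, C4-C6 and N8-O1 each drop to a single bond, and no bond breaks outright.

The two reactants are `[N-:3]=[N+:8]=[O:1]` and `O=C(Oc1ccccc1)[CH:6]=[CH2:4]`. In the three-atom partner, O1 and N3 are the two ends and N8 is the middle atom, carrying the formal positive charge, while N3 carries the negative one. In the acrylate, C4 is the methylene end of the alkene and C6 is the carbon that bears the phenyl ester group. O1 goes to C4 and N3 goes to C6, which gives `O=C(Oc1ccccc1)[C@H:6]1[N:3]=[N:8][O:1][CH2:4]1`, and C6 becomes a stereocentre there. At the saddle point the reacting atoms O1, C4, C6, N3 and N8 form a ring of five atoms, and the ester carbonyl group is s-cis to the reacting C4-C6 double bond. The saddle point and the minima on both sides were optimised at B3LYP-D3(BJ)/def2-SVP in the gas phase; every other level here is a single point on those geometries.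

Questions for later me. How high is the barrier at the geometry's own level? What does each other level give for it? What reaction energy comes with each? How large is each shift against the geometry's own level?

Convention before any number: what follows is electronic energy at B3LYP-D3(BJ)/def2-SVP in the gas phase wherever nothing else is named, with each barrier counted from the separated molecules. For the barrier question, with the saddle point and the minima on both sides kept as optimised at B3LYP-D3(BJ)/def2-SVP, the barrier in electronic energy above the separated molecules in the gas phase comes to 23.3 kcal/mol at B3LYP-D3(BJ)/def2-SVP, 25.6 kcal/mol at B3LYP-D3(BJ)/def2-TZVP, 26.4 kcal/mol at M06-2X/6-311+G(d,p), 29.4 kcal/mol at M06-2X/def2-TZVP and 27.3 kcal/mol at ωB97X-D/def2-SVP.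

Now the reaction energies, same order of levels. The geometry's own level yields a reaction energy in electronic energy between the separate, relaxed molecules of the two sides at B3LYP-D3(BJ)/def2-SVP in the gas phase that comes to -2.7 kcal/mol. Next in the order stands a reaction energy in electronic energy between the separate, relaxed molecules of the two sides at B3LYP-D3(BJ)/def2-TZVP//B3LYP-D3(BJ)/def2-SVP in the gas phase that comes to 0.1 kcal/mol. Changing the functional's name, I note a reaction energy in electronic energy between the separate, relaxed molecules of the two sides at M06-2X/6-311+G(d,p)//B3LYP-D3(BJ)/def2-SVP in the gas phase that comes to -9.1 kcal/mol. Its companion entry is a reaction energy in electronic energy between the separate, relaxed molecules of the two sides at M06-2X/def2-TZVP//B3LYP-D3(BJ)/def2-SVP in the gas phase that comes to -6.4 kcal/mol. The remaining level has a reaction energy in electronic energy between the separate, relaxed molecules of the two sides at ωB97X-D/def2-SVP//B3LYP-D3(BJ)/def2-SVP in the gas phase that comes to -7.0 kcal/mol.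

Finally the shifts of the barrier, level by level. Set against B3LYP-D3(BJ)/def2-SVP, B3LYP-D3(BJ)/def2-TZVP//B3LYP-D3(BJ)/def2-SVP raises the barrier, counted from the separated molecules, by 2.3 kcal/mol, both in electronic energy in the gas phase. Set against B3LYP-D3(BJ)/def2-SVP, M06-2X/6-311+G(d,p)//B3LYP-D3(BJ)/def2-SVP raises the barrier, counted from the separated molecules, by 3.1 kcal/mol, both in electronic energy in the gas phase. Set against B3LYP-D3(BJ)/def2-SVP, M06-2X/def2-TZVP//B3LYP-D3(BJ)/def2-SVP raises the barrier, counted from the separated molecules, by 6.1 kcal/mol, both in electronic energy in the gas phase. Set against B3LYP-D3(BJ)/def2-SVP, ωB97X-D/def2-SVP//B3LYP-D3(BJ)/def2-SVP raises the barrier, counted from the separated molecules, by 4.0 kcal/mol, both in electronic energy in the gas phase.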